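For the step `[cH:8]1[cH:10][n:1][n:5][cH:7][n:6]1.CC/[CH:3]=[CH:2]/C=O>>CC[C@@H:3]1[C@H:10]2[CH:8]=[N:6][C@H:7]([N:5]=[N:1]2)[C@H:2]1C=O`, which bonds change, how high is the barrier, and where does the transition state lie on the path?

C3 carries the ethyl group and C2 carries the aldehyde group, and these two carbons share a double bond. C10 stands next to N1 and C8, while C7 stands between N5 and N6. The six-membered ring holds three nitrogen atoms. As drawn, from left to right, this step is a Diels-Alder reaction of an azine with an alkene. Two bonds form, C10-C3 and C7-C2. C3-C2 drops to a single bond. N1-N5 rises to a double bond, and so does C8-N6. In the drawn product, C10 and C7 are linked through three bridges: N1 and N5, C8 and N6, and C3 and C2.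

The forecaster reasoned that the three ring nitrogens would make the ring electron-poor and that it would then prefer electron-rich partners. The forecaster thought that the aldehyde group on C2 would leave the two partners mismatched in polarity, and that neither end would take clear charge of the addition. The forecaster concluded that this mismatch would raise the barrier. The forecaster expected C10-C3 to change before C7-C2, having mistaken C3 for the nucleophilic end of the alkene, when the aldehyde group on C2 makes C3 the electrophilic end. A central transition state should result, with both new bonds partly formed. The path should run in a single stage with no intermediate.

From here on, energies are given in electronic energy at B3LYP-D3(BJ)/def2-SVP in the gas phase, unless something else is named, and a barrier is counted from the complex of the two partners. Likewise, the bond orders are of Wiberg's kind, in the IAO basis. The bonds to watch along the path are C10-C3 and C7-C2. 2% into the stretch of the path in which the bonds change, the electronic energy at B3LYP-D3(BJ)/def2-SVP in the gas phase stands at 10.7 kcal/mol above the complex of the two partners; C10-C3 is 2.63 Å long (bond order 0.06), C7-C2 is 2.69 Å long (0.04).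

Where does the transition state lie? The transition state comes at 55% of the stretch of the path in which the bonds change. On its position on the path, the blind forecast that the transition state would be central holds: judged by how far the bond changes have come at the transition state, 44% on average (under 40% early, over 60% late), the transition state is central; the per cent of the stretch says where it lies on the way, which is another measure.

How high is the climb? The calculation finds a barrier in electronic energy above the complex of the two partners at ωB97M-V/def2-TZVP//B3LYP-D3(BJ)/def2-SVP in the gas phase that comes to 25.3 kcal/mol. The path's own profile has a barrier in electronic energy above the complex of the two partners at B3LYP-D3(BJ)/def2-SVP in the gas phase that comes to 24.2 kcal/mol. The blind forecast of 29.0 kcal/mol for the barrier in electronic energy above the complex of the two partners at B3LYP-D3(BJ)/def2-SVP in the gas phase lies 4.8 kcal/mol over the calculated value.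

C10-C3 reaches half of its change at 57% of the stretch of the path in which the bonds change; C7-C2 reaches half of its change at 63% of that stretch. As for the sequence, the blind forecast that C10-C3 would change before C7-C2 along the path has the numbers leaning its way: they put C10-C3 ahead, though not by enough on every measure for a firm call. The forecast that the path would run in one stage holds: the path has a single stage.

The same two bonds, C10-C3 and C7-C2, are the ones to look at near the close of the stretch. 99% into the stretch of the path in which the bonds change, the electronic energy at B3LYP-D3(BJ)/def2-SVP in the gas phase stands at 1.7 kcal/mol above the complex of the two partners; C10-C3 is 1.62 Å long (bond order 0.90), C7-C2 is 1.69 Å long (0.85). At 99% of that stretch the path is not yet at its end: the energy there lies 5.7 kcal/mol above the minimum at the product end of the path. Overall, the step has a reaction energy of -4.0 kcal/mol in electronic energy between the minima at the two ends of the path at B3LYP-D3(BJ)/def2-SVP in the gas phase. For steps of this kind the more reliable ωB97M-V/def2-TZVP puts the reaction energy about 6 kcal/mol lower than B3LYP-D3(BJ)/def2-SVP does, which would make it about -10 kcal/mol for this step.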